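What exactly happens to the azide group along the path of `Fc1cc(F)cc(/[CH:7]=[CH:9]\[CH2:1][N:8]=[N+:4]=[N-:2])c1>>Fc1cc(F)cc([C@H:7]([N:2]=[N+:4]=[N-:8])[CH:9]=[CH2:1])c1`?

That is a good question, and the drawing already answers a part of it, so let us read it slowly. On the left side, C7 carries the difluorophenyl ring and one hydrogen, and a double bond joins it to C9. C9 is attached to C1, a methylene carbon, and C1 holds the azide group through N8. From N8 the azide chain runs through the central nitrogen N4 to the terminal nitrogen N2. On the right side, C7 still carries the ring, now with the azide group attached through N2, while C9 and C1 make up a vinyl group. N8 has become the terminal nitrogen. The two fluorines stay on the ring on both sides.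

The step drawn here, read from left to right, is a [3,3]-sigmatropic shift of an allylic azide (Winstein rearrangement).

Comparing the two sides gives the list of changes. N2-C7 forms, a bond between the terminal nitrogen and the carbon that bears the ring. N8-C1 breaks. C1-C9 rises to a double bond, and C9-C7 drops to a single bond. The atoms N2, N4, N8, C1, C9 and C7 form one chain, with N2 and C7 at its two ends. What remains is what the drawing cannot tell you: the energies and the timing of these changes.

We need two conventions for the walk along the path. For all the numbers below, the level is B3LYP-D3(BJ)/def2-SVP in the gas phase, the energies are given in electronic energy and a barrier is counted from the minimum at the reactant end of the path, unless something else is named. By bond order is meant the Wiberg bond order in the IAO basis, by charge the IAO charge.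

Take N8-C1 and N2-C7 as the pair to watch: 27% into the stretch of the path in which the bonds change, the electronic energy at B3LYP-D3(BJ)/def2-SVP in the gas phase stands at 20.7 kcal/mol above the minimum at the reactant end of the path; N2-C7 is 2.40 Å long (bond order 0.13), N8-C1 is 1.82 Å long (0.64).

Where does the transition state lie? 49% of the stretch of the path in which the bonds change lies before the transition state. Judged by how far the bond changes have come at the transition state, 51% on average (under 40% early, over 60% late), the transition state is central; the per cent of the stretch says where it lies on the way, which is another measure.

How high does the path reach there? The calculation gives a barrier of 26.0 kcal/mol at B3LYP-D3(BJ)/def2-SVP in the gas phase, in electronic energy, above the minimum at the reactant end of the path. Beside it stands a barrier of 28.6 kcal/mol at ωB97M-V/def2-TZVP//B3LYP-D3(BJ)/def2-SVP in the gas phase, in electronic energy, above the minimum at the reactant end of the path.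

And do N8-C1 and N2-C7 change together or one after the other? Along the path N8-C1 changes before N2-C7. Bond by bond, N8-C1 reaches half of its change at 38% of the stretch of the path in which the bonds change, and N2-C7 reaches half of its change at 61% of that stretch. Along the path the bonds change in one stage.

Turn once more to the same pair, N2-C7 and N8-C1: 76% into the stretch of the path in which the bonds change, the electronic energy at B3LYP-D3(BJ)/def2-SVP in the gas phase stands at 19.4 kcal/mol above the minimum at the reactant end of the path; N2-C7 is 1.77 Å long (bond order 0.68), N8-C1 is 2.47 Å long (0.10).

The path goes on beyond the point at 76% of that stretch: the energy there is still 16.2 kcal/mol above the minimum at the product end of the path. The step comes with a 3.2 kcal/mol reaction energy at B3LYP-D3(BJ)/def2-SVP in the gas phase, in electronic energy, between the minima at the two ends of the path.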